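For the step `c1c[c:4]([cH:8][c:3](c1-n1nccn1)C(=O)N(CCn1ccc(n1)-c1ccc(cn1)F)CC)OC.[C:6](F)(F)F>>C1(n2nccn2)C=C[C:4](OC)[C@H:8]([C:3]=1C(N(CCn1ccc(-c2ncc(cc2)F)n1)CC)=O)[C:6](F)(F)F`, how high is the barrier and how long is C8-C6 in the transition structure?

The forecaster could see the structures, the bonds that change, the level, the medium and what was asked, and it could see no number of the calculation. As drawn, the step is an addition of a small carbon radical to a ring carbon of a six-membered aromatic ring. C8 is the ring carbon bearing hydrogen between C3, which carries the amide, and C4, which carries the methoxy group. C8-C6 forms. C8-C4 turns into a single bond. C3-C8 becomes a single bond too.

The forecaster reasoned that this radical was highly reactive and strongly electrophilic. It also reasoned that the new carbon-carbon bond was strong. The step should therefore be clearly exothermic. The transition state should then be early, with the ring little distorted and C6 far from C8. The forecaster thought the methoxy group would raise the electron density at C8. That should suit an electrophilic radical. The forecaster reasoned that the same group would stabilise the developing spin at C4. The amide and triazolyl groups were expected to lower the ring's donor ability somewhat. The forecaster argued that the twisted amide would partly shield one face of C8. The small radical should pay only a minor price for that at a long forming distance. In the forecaster's view, the methoxy group and dispersion attraction to the large substrate would keep the barrier down. The forecaster concluded with one figure for the barrier and one for the forming bond.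

Gas-phase electronic energy is meant, counted from the isolated molecules. The source of both geometries and energies is OrbMol v2, a neural network potential.

This step has a barrier that comes to 3.3 kcal/mol. The blind guess of 3.0 kcal/mol for the barrier came out 0.3 kcal/mol too low. Comparing the two sides of the step, the calculation assigns a -19.5 kcal/mol reaction energy between the separate, relaxed molecules of the two sides. The path was traced from a single initial conformer.

Now the geometry, beginning with the two ring bonds at the attacked carbon. On the amide side the optimised structures have C3-C8 measuring 1.39 Å at the reactant end, C3-C8 at 1.42 Å at the saddle point and C3-C8 at 1.51 Å at the end of the path. On the methoxy side they have C8-C4 at 1.39 Å at the start of the path, C8-C4 at 1.42 Å in the transition structure and C8-C4 at 1.51 Å at the path's end.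

The new bond remains. The computed structures give a C8-C6 length of 1.55 Å at the product end. Beside it stands C8-C6 at 2.16 Å at the saddle point. The forecast of 2.32 Å for C8-C6 ended up 0.16 Å too long. The potential imitates ωB97M-V/def2-TZVPD. The energy of the separated reactants was raised by four tenths of a kcal/mol, a shift fitted to DFT on similar steps.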